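The question is how high the barrier of the step `C[C@H:1]([CH2:3]C#N)[O:5][CH:2]=[O:4]>>C/[CH:1]=[CH:3]\C#N.[O:5]=[CH:2][OH:4]` lies, how long the changing bonds are at its transition state, and what that transition state looks like.

The forecaster pictured a single thermal motion around a ring of six atoms. In that motion O4 would reach over to take H3 from C3, and C1-O5 would stretch and break. It reasoned that nothing ionic would be needed and that the electrons would shift around the ring in one go. The forecaster argued that the cyano group on C3 should acidify H3 and should let C3 tolerate negative character. It reasoned that the methyl group on C1 should help that carbon bear a partial positive charge as C1-O5 lengthened. The forecaster concluded that both effects should make this elimination easier than that of a plain ester without such groups. The forecaster inferred one figure for the barrier from that comparison. The forecaster assumed that C1-O5 would have stretched a good way at the transition state. It pictured H3 sitting roughly midway between C3 and O4. The forecaster inferred one length for H3-O4 and one for C1-O5 from that picture. The forecaster concluded that the transition state should be central, neither clearly early nor clearly late.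

The step drawn here, read from left to right, is an ester pyrolysis (syn elimination of an acid from a carboxylic or carbonic ester).

The drawn structures fix what has to change. The reactant `C[C@H:1]([CH2:3]C#N)[O:5][CH:2]=[O:4]` has C1 bonded to a methyl group, to C3 and to the ester oxygen O5. O5 is joined to C2, and C2 bears the carbonyl oxygen O4. C3 carries the cyano group and H3. H3-C3 breaks, H3-O4 forms and C1-O5 breaks. C3-C1 rises to a double bond in `C/C=C\C#N`. In `[O:5]=[CH:2][OH:4]`, O5-C2 rises to a double bond and C2-O4 drops to a single bond.

Energies come next. The level is M06-2X/def2-TZVP//B3LYP-D3(BJ)/def2-SVP in the gas phase and the energies are given in electronic energy, unless something else is named; a barrier is counted from the minimum at the reactant end of the path. The calculation gives a 48.0 kcal/mol barrier in electronic energy above the minimum at the reactant end of the path at M06-2X/def2-TZVP//B3LYP-D3(BJ)/def2-SVP in the gas phase. The blind forecast of 41.0 kcal/mol for the barrier in electronic energy above the minimum at the reactant end of the path at M06-2X/def2-TZVP//B3LYP-D3(BJ)/def2-SVP in the gas phase lies 7.0 kcal/mol under the calculated value. The step as a whole comes with a reaction energy in electronic energy between the minima at the two ends of the path at M06-2X/def2-TZVP//B3LYP-D3(BJ)/def2-SVP in the gas phase that comes to 12.9 kcal/mol.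

Now the geometry along the path. The path runs in one stage. The saddle point between the two ends has a single imaginary frequency of 1560i cm-1. H3-O4 makes up 48% of the stretching of the three forming and breaking bonds in the imaginary mode, H3-C3 makes up 51% of the stretching of the three forming and breaking bonds in the imaginary mode and C1-O5 makes up 1% of the stretching of the three forming and breaking bonds in the imaginary mode.

The bond to the ester oxygen comes first among the distances. The optimised structures have C1-O5 at 1.44 Å at the reactant end of the path and C1-O5 at 1.90 Å at the transition state. The forecast of 2.05 Å for C1-O5 is 0.15 Å longer than the calculated value and counts as a hit.

The moving hydrogen is the next question. On the carbon side, the computed path has H3-C3 at 1.10 Å at the reactant end of the path and H3-C3 at 1.40 Å at the transition state. For the oxygen that receives the hydrogen, the product end has H3-O4 at 0.98 Å at the product end of the path, and the saddle point has H3-O4 at 1.22 Å at the transition state. The forecast of 1.30 Å for H3-O4 is 0.08 Å longer than the calculated value and counts as a hit.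

How far the bonds have come is a question of bond order. By bond order is meant the Wiberg bond order in the IAO basis, by charge the IAO charge, at B3LYP-D3(BJ)/def2-SVP. The ring at the saddle point carries a bond order of 0.43 for H3-O4 at the transition state, a bond order of 0.39 for H3-C3 and a bond order of 0.44 for C1-O5. Around the same ring stand a bond order of 1.23 for C3-C1, a bond order of 1.48 for O5-C2 and a bond order of 1.45 for C2-O4. The bond order of H3-C3 at the transition state, 0.39, and that of C1-O5, 0.44, are about the same. H3-O4 has made 54% of its change in bond order at the transition state, H3-C3 has made 58% of its change in bond order and C1-O5 has made 51% of its change in bond order. At the transition state, H3-C3 and H3-O4 are about equally far along. On average the three forming and breaking bonds stand at 54% of their change in bond order at the transition state. The same structure comes with a synchronicity of 0.96 at the transition state. The blind forecast that the transition state would be central holds: the transition state is central.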